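Student: Here a sulfenic acid meets an alkyne. Which bonds change, and how does the step run from one side to the other?

Tutor: Let us start with the drawing and read off what stands where. The step as drawn is `C[C:9]#[CH:2].C[Si](C)(C)C[S:6][OH:5]>>C[Si](C)(C)C[S@@:6](/[CH:2]=[CH:9]/C)=[O:5]`. On the alkyne, C9 carries the methyl group and C2 carries a hydrogen, and the two carbons share a triple bond. On the other partner, S6 carries a methylene group that leads to the trimethylsilyl group, and S6 is also bonded to O5, which holds H5. On the right of the arrow, S6 is bonded to C2, O5 stands on S6 as the oxygen of the sulfoxide with S6-O5 now drawn double instead of single, the former H5 sits on C9, and C2 and C9 are drawn with a double bond between them. The step drawn here, read from left to right, is a syn addition of a sulfenic acid to an alkyne over five centres, giving the vinyl sulfoxide.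

Now compare the two sides atom by atom. C9-H5 forms, C2-S6 forms, and O5-H5 breaks. So two bonds form and one breaks, and H5 is the atom shared by two of them. Sulfur goes to the carbon that bears the hydrogen, and H5 goes to the carbon that bears the methyl group.

With the structures in hand, we can walk along the path. In what follows, the setting, unless another is named: electronic energy, B3LYP-D3(BJ)/def2-SVP, the gas phase, with a barrier measured from the complex of the two partners. Likewise, charges are IAO charges and bond orders are Wiberg bond orders in the IAO basis.

Look at C9-H5, C2-S6 and O5-H5 on the climb. In the calculation, once 24% of the stretch of the path in which the bonds change lies behind, the electronic energy at B3LYP-D3(BJ)/def2-SVP in the gas phase has come to 14.2 kcal/mol above the complex of the two partners; C9-H5 measures 1.76 Å (bond order 0.12), C2-S6 measures 2.52 Å (0.19), O5-H5 measures 1.01 Å (0.73).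

Where does the transition state lie? 44% of the stretch of the path in which the bonds change lies before the transition state. How high does it stand? The climb to it comes out as a barrier of 18.5 kcal/mol above the complex of the two partners, in electronic energy at B3LYP-D3(BJ)/def2-SVP in the gas phase. Beside it stands a barrier of 22.4 kcal/mol above the complex of the two partners, in electronic energy at ωB97M-V/def2-TZVP//B3LYP-D3(BJ)/def2-SVP in the gas phase.

How far have the three bonds come at that point? The three forming and breaking bonds have made 39% of their change in bond order at the transition state, on average: by that measure (under 40% early, over 60% late) it is early; where it lies on the way, in per cent of the stretch, is another measure. And how do O5-H5 and C9-H5 compare there? At the transition state, O5-H5 and C9-H5 are about equally far along.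

Do these two bonds change together along the path, or one after the other? Along the path O5-H5 and C9-H5 change together. Where does each of the three bonds reach the midpoint of its change? C9-H5 reaches half of its change at 47% of the stretch of the path in which the bonds change, C2-S6 reaches half of its change at 45% of that stretch, and O5-H5 reaches half of its change at 46% of that stretch. The path runs in one stage.

Look again at C9-H5, C2-S6 and O5-H5. Here, once 100% of the stretch of the path in which the bonds change lies behind, the electronic energy at B3LYP-D3(BJ)/def2-SVP in the gas phase has come to 11.8 kcal/mol below the complex of the two partners; C9-H5 measures 1.10 Å (bond order 0.87), C2-S6 measures 1.87 Å (0.84), O5-H5 measures 1.89 Å (0.06). At 100% of that stretch the path is not yet at its end: the energy there lies 6.5 kcal/mol above the minimum at the product end of the path. The calculation gives a -18.3 kcal/mol reaction energy between the minima at the two ends of the path, in electronic energy at B3LYP-D3(BJ)/def2-SVP in the gas phase.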